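Two bonds have to be made in the reaction `Br[C:1]#[N+:3][O-:6].[CH2:9]=[S:5]>>Br[C:1]1=[N:3][O:6][CH2:9][S:5]1`: C1-S5 and O6-C9. The drawing marks no bond as broken outright. C1-N3 is drawn triple on the left and double on the right, and S5-C9 drops to a single bond.

Read atom by atom, the partner `[O-:6][N+:3]#[C:1]Br` is a chain of bromine, C1, N3 and O6, with the formal positive charge on N3 and the formal negative charge on O6. The partner `[CH2:9]=[S:5]` has two heavy atoms, C9 and S5, joined by a double bond, with two hydrogens on C9. Both ends of that double bond are used: in the product S5 is attached to C1, which keeps the bromine, and C9 is attached to O6. C1 has two neighbours in its partner, the bromine and N3, and a third, S5, in the product. O6 has one neighbour in its partner, N3, and a second, C9, in the product. S5 has one neighbour, C9, in its partner and two in the product. The product, `Br[C:1]1=[N:3][O:6][CH2:9][S:5]1`, is a five-membered ring with one double bond, between C1 and N3, and it carries no formal charges.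

As drawn, from left to right, this step is a 1,3-dipolar cycloaddition of a nitrile oxide to a thiocarbonyl group.

Three matters are open at this stage: how high the barrier stands, where on the way the transition state lies, and how much of the bond making has happened there. What follows is electronic energy at B3LYP-D3(BJ)/def2-SVP in the gas phase wherever nothing else is named, with each barrier counted from the complex of the two partners. The charges are IAO charges and the bond orders are of Wiberg's kind, in the IAO basis.

Along the path, the atoms to look at are C1 with S5 and O6 with C9. At 25% of the stretch of the path in which the bonds change the electronic energy at B3LYP-D3(BJ)/def2-SVP in the gas phase is 2.7 kcal/mol above the complex of the two partners, with C1-S5 at 2.56 Å (bond order 0.20), O6-C9 at 2.37 Å (0.20).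

How high is the barrier? The calculation gives a barrier in electronic energy above the complex of the two partners at B3LYP-D3(BJ)/def2-SVP in the gas phase that comes to 2.7 kcal/mol. Beside it the calculation places a barrier in electronic energy above the complex of the two partners at ωB97M-V/def2-TZVP//B3LYP-D3(BJ)/def2-SVP in the gas phase that comes to 4.7 kcal/mol.

Where does the transition state lie? The transition state comes at 26% of the stretch of the path in which the bonds change.

How much of the bond making has happened at that point? The two forming bonds have made 19% of their change in bond order at the transition state, on average: by that measure (under 40% early, over 60% late) it is early; where it lies on the way, in per cent of the stretch, is another measure. The path runs in one stage.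

Then the same two pairs, C1 with S5 and O6 with C9, are the ones to read again. At 100% of the stretch of the path in which the bonds change the electronic energy at B3LYP-D3(BJ)/def2-SVP in the gas phase is 36.9 kcal/mol below the complex of the two partners, with C1-S5 at 1.88 Å (bond order 0.97), O6-C9 at 1.45 Å (0.93). The point at 100% of that stretch is not the path's end: its energy stands 5.8 kcal/mol above the minimum at the product end of the path. The computed step comes with a reaction energy in electronic energy between the minima at the two ends of the path at B3LYP-D3(BJ)/def2-SVP in the gas phase that comes to -42.7 kcal/mol. For steps of this kind the more reliable ωB97M-V/def2-TZVP puts the reaction energy about 10 kcal/mol lower than B3LYP-D3(BJ)/def2-SVP does, which would make it about -53 kcal/mol for this step.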